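Bonds to make and break in `Brc1ccc([NH2+:9][BH3-:5])cc1.C1CC1[N:1]=[CH2:3]>>Brc1ccc([NH:9][BH2:5])cc1.C1CC1[NH:1][CH3:3]`: H9-N1 and H5-C3 form, H9-N9 and B5-H5 break. As drawn, from left to right, this step is a transfer of two hydrogens from an amine borane to an imine. The amine borane `[BH3-:5][NH2+:9]c1ccc(Br)cc1` is a benzene ring with bromine on one carbon and N9 on the carbon para to it. N9 carries a formal plus charge and bears the ring, B5, H9 and another hydrogen. B5 carries a formal minus charge and bears N9, H5 and two other hydrogens. The imine `[CH2:3]=[N:1]C1CC1` has a three-membered carbon ring on N1, and N1 is double-bonded to C3, a methylene end with two hydrogens. H9 passes from N9 to N1, and H5 passes from B5 to C3: the two hydrogens leave neighbouring atoms and arrive on neighbouring atoms. C3-N1 drops to a single bond. New in `[BH2:5][NH:9]c1ccc(Br)cc1`: the formal charges are gone, N9 bears one hydrogen and B5 bears two. New in `[CH3:3][NH:1]C1CC1`: N1 bears the former H9, and C3 is a methyl carbon holding the former H5. Counted from the separated molecules: electronic energies, gas phase, geometries from B3LYP-D3(BJ)/def2-SVP throughout. This step's barrier is 2.0 kcal/mol at B3LYP-D3(BJ)/def2-SVP and 6.8 kcal/mol at B3LYP-D3(BJ)/def2-TZVP: it moves by +4.8 kcal/mol. The median move among 122 steps of its class computed alike is +4.6 kcal/mol; eight of ten of those steps lie between +4.1 kcal/mol and +5.8 kcal/mol: this step lies inside that span. The barrier at B3LYP-D3(BJ)/def2-TZVP of a next step computed alike is estimated by its barrier at B3LYP-D3(BJ)/def2-SVP with the class's median added, give or take 1.2 kcal/mol: the sum lay that near in eight of ten or more of the steps counted. With nothing added this step's barriers at B3LYP-D3(BJ)/def2-SVP and at B3LYP-D3(BJ)/def2-TZVP lie 4.8 kcal/mol apart; the sum comes to 6.6 kcal/mol with the median, 0.2 kcal/mol away: within the allowance. This step belongs to the 122 steps counted.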